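Every path in this case starts from the same two molecules, the diene `Br[C:3]([CH:9]=[CH2:8])=[CH2:4]` and the dienophile `C[C:5](C1CC1)=[S:7]`. C3 of the diene carries the bromine, and C4 and C8 are its two methylene ends. C5 of the dienophile carries a methyl group and a cyclopropyl group, and its double bond goes to S7.

The paths differ in two respects. One is the choice of bonds. In `Br[C:3]([CH:9]=[CH2:8])=[CH2:4].C[C:5](C1CC1)=[S:7]>>C[C@:5]1(C2CC2)[CH2:8][CH:9]=[C:3](Br)[CH2:4][S:7]1`, C8-C5 and C4-S7 form, and sulfur ends up bonded to the methylene carbon next to C3, near the bromine that the path names call the inner substituent. In `Br[C:3]([CH:9]=[CH2:8])=[CH2:4].C[C:5](C1CC1)=[S:7]>>C[C@@:5]1(C2CC2)[CH2:4][C:3](Br)=[CH:9][CH2:8][S:7]1`, C4-C5 and C8-S7 form, and sulfur ends up bonded to the methylene carbon attached to C9, opposite that substituent. The other respect is the shape of the transition state: the reacting atoms form a ring of six atoms, and with cyclopropyl as the reference group each choice of bonds has an endo and an exo form.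

Four paths result: the endo sulfur near inner substituent path to `C[C@:5]1(C2CC2)[CH2:8][CH:9]=[C:3](Br)[CH2:4][S:7]1`, the exo sulfur opposite inner substituent path to `C[C@@:5]1(C2CC2)[CH2:4][C:3](Br)=[CH:9][CH2:8][S:7]1`, the endo sulfur opposite inner substituent path to `C[C@:5]1(C2CC2)[CH2:4][C:3](Br)=[CH:9][CH2:8][S:7]1` and the exo sulfur near inner substituent path to `C[C@@:5]1(C2CC2)[CH2:8][CH:9]=[C:3](Br)[CH2:4][S:7]1`. Each product is a six-membered ring holding sulfur, and the two products of one choice of bonds are mirror images as drawn, but the configuration shown at C5 is arbitrary, since each path gives both enantiomers. Whichever way the ring closes, C3-C9 rises to a double bond, C3-C4 and C8-C9 drop to a single bond, and C5-S7 drops to a single bond.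

How far have the new bonds come at each transition state? How high is each barrier, and does one path stand apart from the rest? And what separates the four transition states once the barriers are in view?

Bond orders are Wiberg bond orders in the IAO basis and charges are IAO charges, at B3LYP-D3(BJ)/def2-SVP. The saddle points are taken here in the order in which the paths were named. The optimised structure has lengths of 2.27 Å for C8-C5 and 2.49 Å for C4-S7 at the transition state of the endo sulfur near inner substituent path, and C4-S7 and C8-C5 are about equally far along at the transition state of the endo sulfur near inner substituent path. The calculation then finds lengths of 2.26 Å for C4-C5 and 2.52 Å for C8-S7 at the transition state of the exo sulfur opposite inner substituent path, and at the transition state of the exo sulfur opposite inner substituent path, C4-C5 and C8-S7 are about equally far along. The third structure shows lengths of 2.24 Å for C4-C5 and 2.55 Å for C8-S7 at the transition state of the endo sulfur opposite inner substituent path. The fourth has lengths of 2.27 Å for C8-C5 and 2.49 Å for C4-S7 at the transition state of the exo sulfur near inner substituent path, and C4-S7 and C8-C5 are about equally far along at the transition state of the exo sulfur near inner substituent path.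

Each of these saddle points has a height, and the energies can now enter. Unless something else is named, barriers are counted from the separated molecules and given in electronic energy, in the gas phase, at ωB97M-V/def2-TZVP//B3LYP-D3(BJ)/def2-SVP. The four paths stand in rising order of the barrier in electronic energy above the separated molecules at ωB97M-V/def2-TZVP//B3LYP-D3(BJ)/def2-SVP in the gas phase: the exo sulfur opposite inner substituent path, 14.8 kcal/mol, and the endo sulfur opposite inner substituent path, 14.9 kcal/mol, and the endo sulfur near inner substituent path, 15.3 kcal/mol, and the exo sulfur near inner substituent path, 15.8 kcal/mol, about the same.

Two of these paths share the choice of bonds with sulfur opposite the inner substituent, and they differ in endo and exo shape. For that pair, the barrier in electronic energy above the separated molecules at ωB97M-V/def2-TZVP//B3LYP-D3(BJ)/def2-SVP in the gas phase of the exo sulfur opposite inner substituent path and that of the endo sulfur opposite inner substituent path lie 0.1 kcal/mol apart, which counts as about the same. The exo sulfur opposite inner substituent path and the endo sulfur opposite inner substituent path lie too close to name a winner. Across the two choices of bonds, the barrier in electronic energy above the separated molecules at ωB97M-V/def2-TZVP//B3LYP-D3(BJ)/def2-SVP in the gas phase of the exo sulfur opposite inner substituent path and that of the endo sulfur near inner substituent path lie 0.5 kcal/mol apart, which counts as about the same. The series as a whole shows a range of 1.0 kcal/mol between the lowest and the highest value of the barrier in electronic energy above the separated molecules at ωB97M-V/def2-TZVP//B3LYP-D3(BJ)/def2-SVP in the gas phase in the series.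

Where do the saddle points stand on the way to the products? The transition state is early in all four paths.

S7 bonds to C4 on two paths and to C8 on the other two. What charge does it carry at each saddle point? The optimised structures show a charge of -0.10 e on S7 at the transition state of the endo sulfur near inner substituent path and a charge of -0.12 e on S7 at the transition state of the exo sulfur opposite inner substituent path. The remaining two have a charge of -0.13 e on S7 at the transition state of the endo sulfur opposite inner substituent path and a charge of -0.10 e on S7 at the transition state of the exo sulfur near inner substituent path. C5 is the other atom of the double bond of the dienophile. There the structures have a charge of -0.04 e on C5 at the transition state of the endo sulfur near inner substituent path and a charge of -0.04 e on C5 at the transition state of the exo sulfur opposite inner substituent path. The remaining two show a charge of -0.03 e on C5 at the transition state of the endo sulfur opposite inner substituent path and a charge of -0.04 e on C5 at the transition state of the exo sulfur near inner substituent path.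

The products come next. How do the four reaction energies stand? In rising order of the reaction energy in electronic energy between the separate, relaxed molecules of the two sides at ωB97M-V/def2-TZVP//B3LYP-D3(BJ)/def2-SVP in the gas phase: the endo sulfur opposite inner substituent path, -36.9 kcal/mol, and the exo sulfur opposite inner substituent path, -36.9 kcal/mol, and the endo sulfur near inner substituent path, -36.7 kcal/mol, and the exo sulfur near inner substituent path, -36.7 kcal/mol, about the same.

Each path also has a barrier from the calculation that supplied its geometry. That calculation shows a barrier on the endo sulfur near inner substituent path of 8.7 kcal/mol in electronic energy above the separated molecules at B3LYP-D3(BJ)/def2-SVP in the gas phase. Next stands a barrier on the exo sulfur opposite inner substituent path of 8.0 kcal/mol in electronic energy above the separated molecules at B3LYP-D3(BJ)/def2-SVP in the gas phase. Beside it comes a barrier on the endo sulfur opposite inner substituent path of 8.1 kcal/mol in electronic energy above the separated molecules at B3LYP-D3(BJ)/def2-SVP in the gas phase. Then comes a barrier on the exo sulfur near inner substituent path of 9.4 kcal/mol in electronic energy above the separated molecules at B3LYP-D3(BJ)/def2-SVP in the gas phase.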